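How close do the two reacting carbons come at the transition state, and what does the step cost? The step as drawn: `c1c(C2CCC(CC2)=C)cc(/C=N/O)c(OC[CH:5]=[CH2:7])[c:6]1>>c1(/C=N/O)c2OC[CH:5][CH2:7][c:6]2cc(C2CCC(=C)CC2)c1`. Reading it for later: C6 is the ring carbon with the radical centre. It carries no hydrogen, and it stands next to the ring carbon that holds the allyl ether oxygen. The other neighbour of that oxygen-bearing carbon holds the oxime group, and the methylenecyclohexyl group stands opposite the oxygen on the benzene ring. The allyl chain runs from the oxygen through a methylene group to C5 and then C7, with C7 as the terminal carbon of the double bond. In kind, the step is a closure of a six-membered ring by an aryl radical at an allyl group. One bond forms, C7-C6, and C7-C5 turns into a single bond. Nothing is drawn as breaking. In the product, C5 carries the radical centre.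

Two geometry questions come next. How far apart are C7 and C6 at the saddle point? And how far has the double bond stretched there? The forming bond shows C7-C6 at 2.32 Å at the saddle point, next to C7-C5 measuring 1.34 Å at the transition state. For comparison, the double bond of the allyl group has C7-C5 measuring 1.32 Å at the reactant end of the path. In the new ring, the two bonds show C7-C5 measuring 1.48 Å at the path's end and C7-C6 measuring 1.51 Å in the path's last minimum.

Now the cost. For the energies, gas-phase free energy (Grimme's treatment of low modes, 1 atm and 298 K) is meant, measured from the minimum at the start of the path. Behind energies and structures stands the neural network potential OrbMol v2. The ring closure has a barrier that comes to 8.4 kcal/mol. For the whole step, the computation returns a -36.5 kcal/mol reaction energy from the first minimum to the last. The path began from a single initial conformer. The potential aims to copy ωB97M-V/def2-TZVPD.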